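What could be seen, and what could not? The forecaster was given the drawn structures, the bonds that change, the level and the medium; no energy and no length from the calculation was in view. The reaction as drawn is `C1=CC(Oc2c1[c:3]([O-:7])c(cc2)C(=O)/C=C/c1ccc(F)c(c1)OCC)(C)C.[Br:9][CH2:6]C=C>>c1cc(F)c(OCC)cc1/C=C/C(=O)c1ccc2c([c:3]1[O:7][CH2:6]C=C)C=CC(C)(C)O2.[Br-:9]`. The change drawn is a substitution of halide by an aryloxide.

In the substrate, O7 bears the negative charge and is bonded to C3 of the ring. In the allyl bromide, C6 is the methylene carbon bearing Br9. Across the arrow, O7-C6 forms and C6-Br9 breaks, and bromide appears as an anion. The drawing cannot say how high the barrier is, or how long either bond is at the transition state.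

The forecaster reasoned that the charge on O7 would spread into the ring and the ortho ketone. The forecaster judged this anion a weak nucleophile. The forecaster expected a barrier well above that of a localised oxygen anion. The forecaster thought that the vinyl group should pull the other way by stabilising the trigonal carbon at the saddle point. The forecaster weighed these effects against each other to reach its barrier. From the weak nucleophile and the small driving force, the forecaster inferred a transition state somewhat later than a strong anion would give. The carbon-bromine bond should be stretched there, and the forming bond from O7 to C6 should stay long beside its length in the product.

What is needed now is a number for each of these questions. Energies and coordinates are those of OrbMol v2, a neural network potential. For the energy, gas-phase electronic energy is meant, counted from the complex of both partners, unless said otherwise.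

What is the barrier, then? The calculation shows an 18.7 kcal/mol barrier. The blind guess of 14.0 kcal/mol for the barrier ended up 4.7 kcal/mol too low. The path began from a single starting conformer.

What does the saddle point look like? Its three reacting atoms form an angle O7-C6-Br9 of 162° at the saddle. To judge the bonds there, a measure of bonding is needed, and GFN2-xTB provided charges and Wiberg bond orders. The structure has O7-C6 with a bond order of 0.33 in the transition state and C6-Br9 with a bond order of 0.41. The bond joining O7 to the ring appears as C3-O7 with a bond order of 1.31.

Where has the charge gone? The substrate has given up charge at the saddle point, and the allyl bromide has taken up charge at the transition state.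

That leaves the distances. What of the bond to bromine? The optimised structures have a C6-Br9 length of 1.97 Å at the start of the path and C6-Br9 at 2.54 Å at the saddle point. The forecast of 2.38 Å for C6-Br9 was 0.16 Å too short.

And the bond to oxygen? The computed structures have an O7-C6 distance of 1.45 Å at the path's end and O7-C6 at 1.99 Å in the transition structure. The forecast of 2.00 Å for O7-C6 came out 0.01 Å too long. The potential mimics ωB97M-V in def2-TZVPD.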